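`CC(=O)[NH:2][CH2:8][CH2:9]C`

Which groups sit on or next to the reacting atoms? An acetyl group and a hydrogen sit on N2, and N2 is bonded to C8 of a propyl chain in the step `CC(=O)[NH:2][CH2:8][CH2:9]C>>CC(=O)[NH+:2]=[CH-:8].C[CH3:9]`.

A class here gathers steps in which the same bonds change; in this step a carbon-hydrogen bond forms, a carbon-carbon bond breaks, a carbon-hydrogen bond breaks and a carbon-nitrogen single bond becomes a double bond; its fellow members are steps that start from one molecule, from two public data sets, recomputed here. The sorting looks at the changing bonds and at which of them share an atom, at nothing beyond in the molecule; the members hold up to 10 non-hydrogen atoms.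

What is the starting molecule? It is `C[CH2:9][CH2:8][NH:2]C(C)=O`, a secondary amide of acetic acid with a straight propyl chain on its nitrogen. C8 is the methylene carbon bonded to N2, and it carries H8 and a second hydrogen. C9 is the neighbouring methylene carbon of the chain, and it carries two hydrogens and the terminal methyl group.

Which bonds change between the named atoms? C8-H8 breaks and C9-C8 breaks, which cuts the chain in two. C9-H8 forms, and the former H8 is now bonded to C9. C8-N2 rises to a double bond. At the saddle point, three of the four named atoms form a ring, and the fourth lies outside it.

What comes out of the step? Two molecules do. One is ethane, `C[CH3:9]`, with H8 as the new hydrogen on C9. The other is `[CH-:8]=[NH+:2]C(C)=O`, in which N2 bears a formal positive charge and C8 bears a formal negative charge and one hydrogen.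

Geometries from B3LYP-D3(BJ)/def2-SVP; on them electronic energies in the gas phase, barriers from the minimum at the reactant end of the path.

84.8 kcal/mol at B3LYP/def2-SVP, 84.6 kcal/mol at B3LYP-D3(BJ)/def2-SVP: this step's barrier moves by -0.2 kcal/mol between the two. Eight of ten of the 94 steps of its class computed alike show a move between -0.5 kcal/mol and +0.4 kcal/mol, with a median of 0.0 kcal/mol: this step lies inside that span. In the median the class hardly moves, by 0.0 kcal/mol: what matters is the allowance; take the barrier at B3LYP/def2-SVP of a next step computed alike and add the median of its class; the barrier at B3LYP-D3(BJ)/def2-SVP should lie within 0.5 kcal/mol of that: the sum lay that near in eight of ten or more of the steps counted. With nothing added this step's barriers at B3LYP/def2-SVP and at B3LYP-D3(BJ)/def2-SVP lie 0.2 kcal/mol apart; with the median added the sum reads 84.8 kcal/mol and misses by 0.2 kcal/mol: within the allowance. This step belongs to the 94 steps counted.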